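`Fc1c(F)c(F)c(C[C:4]#[CH:8])c(F)c1F.C1CO[BH:1]O1`

Look for the bonds that have to be made and broken, at the labels B1, C4 and C8 and at the boron's hydrogen, H1, in this reaction: `Fc1c(F)c(F)c(C[C:4]#[CH:8])c(F)c1F.C1CO[BH:1]O1>>Fc1c(F)c(F)c(C[C:4](=[CH2:8])[B:1]2OCCO2)c(F)c1F`. As drawn, from left to right, this step is a hydroboration of an alkyne by a free monomeric borane, boron and hydrogen adding to one side over four centres. You have two molecules in front of you: what is each of them? The alkyne is `[CH:8]#[C:4]Cc1c(F)c(F)c(F)c(F)c1F`. Its triple bond runs between C4 and C8. What sits at C8? One hydrogen: this is the open end of the alkyne. What sits at C4? A methylene group, and that methylene joins a benzene ring carrying five fluorine atoms, one on each remaining ring carbon. The borane is `[BH:1]1OCCO1`. Its boron, B1, stands in a five-membered ring of boron, two oxygens and two methylene carbons. Both oxygens are bonded to B1, and the third bond at B1 is the one to the hydrogen H1. Which alkyne carbon takes which atom? C4 takes the boron: C4-B1 forms. C8 takes the hydrogen: C8-H1 forms. B1-H1 breaks, and C4-C8 drops to a double bond. What do you find in the product, `[CH2:8]=[C:4](Cc1c(F)c(F)c(F)c(F)c1F)[B:1]1OCCO1`? C4 now bears B1, the methylene group and the double bond to C8, and C8 has become a methylene end with two hydrogens, one of them the former H1. In this class two molecules meet at the saddle point; its barriers here are measured from the separated molecules, at B3LYP-D3(BJ)/def2-SVP, on that level's own geometries and harmonic frequencies, each gas ideal at 1 atm, 298.15 K. To the electronic barrier are added the changes in zero-point energy and thermal enthalpy and the entropy term, which is minus the temperature times the change in entropy. This step has an electronic barrier of 27.9 kcal/mol; in free energy it stands at 41.5 kcal/mol: a correction of +13.6 kcal/mol. Two molecules become one unit at the saddle point, so free motion turns into vibration: the entropy term alone comes to +13.8 kcal/mol. Over 126 counted steps of the class: a median correction of +12.8 kcal/mol, +11.2 kcal/mol to +14.2 kcal/mol for four in five; this step's correction lies inside that range. The electronic barrier of a further step, raised by 12.8 kcal/mol, estimates the barrier in free energy; the margin, 1.6 kcal/mol, was enough for at least four in five counted steps. The rule's answer for this step is 40.7 kcal/mol, the calculated barrier 41.5 kcal/mol; they part by 0.8 kcal/mol: inside the margin.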